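`Cn1c(-c2ccc(Cl)cc2)c(C[CH2:5][C:8](=O)[N:9]2[CH2:1][CH2:2][C:4]([CH2:6]c3ccccc3)([OH:10])[CH2:7][CH2:3]2)c2cc(Cl)ncc21`

Start with the rings. A pyrrole and a pyridine share a bond to make the fused aromatic core, with a methyl group on the pyrrole nitrogen and a chlorine on the pyridine ring. A chlorophenyl ring hangs directly off the pyrrole carbon beside that nitrogen. From the neighbouring pyrrole carbon, a saturated chain runs through C5 to the carbonyl carbon C8, and C8 is bonded to N9 of a piperidine ring. A benzene ring completes the list, attached through C6 to C4, the piperidine carbon across from N9. Here is the whole thing: `Cn1c(-c2ccc(Cl)cc2)c(C[CH2:5][C:8](=O)[N:9]2[CH2:1][CH2:2][C:4]([CH2:6]c3ccccc3)([OH:10])[CH2:7][CH2:3]2)c2cc(Cl)ncc21`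

No bond forms or breaks: this is a piperidine ring leaving its chair. The atoms that fold are C3-C7-C4-C2-C1-N9, and N9 closes back onto C3 to complete the ring. The source of geometries and energies is the neural network potential OrbMol v2. Now look at what rides on that ring. C4 holds the hydroxyl oxygen O10 and the benzyl carbon C6 together, while N9 holds the acyl carbon C8. C1, C2, C3 and C7 are plain methylene carbons.

Some things the drawing leaves open. Which group on C4 stands axial? Is this chair the lower of the pair? Where does the ring go from here, and how deep is its fold along the way? Does N9 stay pyramidal? Does the amide twist about C8-N9? What does the trip cost?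

Take the substituents first. O10 on C4 is equatorial and C6 on C4 is axial in the starting chair. Whether this chair is the lower of the two was not computed.

Now the motion. From the chair the ring goes over to a twist-boat. At the transition state the total pucker of the ring comes to 0.61 Å; it is 0.55 Å in the chair and 0.76 Å in the twist-boat.

On to the nitrogen. The angle sum at N9 moves from about 355° through 359° at the transition state to about 360°. The twist about C8-N9 (zero when flat) is about 10° at the transition state.

Last come the energies. Numbers mean electronic energy, gas phase, with barriers from the starting minimum. Getting out of the chair takes a 9.4 kcal/mol barrier. Only one starting conformer was followed. Counted from the start, the final form is 6.2 kcal/mol higher. The potential was fitted to reproduce ωB97M-V/def2-TZVPD. That leaves a barrier of 3.2 kcal/mol for the way back. The opposite chair lies beyond this step and was left out.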